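Which labelled bonds have to be made and broken in `[H]/[N:9]=[CH:4]\C.O[C:7](O)=[O:6]>>C[CH:4]1[O:6][C:7](O)(O)[NH:9]1`? A carbon-nitrogen bond forms, a carbon-oxygen bond forms, a carbon-nitrogen double bond becomes a single bond and a carbon-oxygen double bond becomes a single bond: this step and the other members of its class, steps that start from two molecules, taken from a public data set and computed anew, share this pattern of bonds. In the steps of one class the same bonds change and the same ones share an atom; the members have at most 9 non-hydrogen atoms.

N9-C7 and C4-O6 are the two bonds to make, and no bond is drawn as breaking outright. C4-N9 drops to a single bond, and C7-O6 drops to a single bond. One molecule, `[H]/[N:9]=[CH:4]\C`, is the imine of acetaldehyde: C4 carries a methyl group and one hydrogen and is double-bonded to N9, which carries one hydrogen. The other molecule, `O[C:7](O)=[O:6]`, is carbonic acid: C7 carries two hydroxyl groups and is double-bonded to O6, which has no other partner. The new bond N9-C7 joins the imine nitrogen to the carbon of the acid, and the new bond C4-O6 joins the imine carbon to the carbonyl oxygen of the acid. What is new in the product is a four-membered ring of C4, O6, C7 and N9. C7 now bears two hydroxyl groups and the ring atoms O6 and N9. O6 is a ring oxygen between C4 and C7. N9 is a ring nitrogen with one hydrogen, and C4 is a ring carbon with the methyl group and one hydrogen.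

Barriers from the separated molecules, in electronic energy, in the gas phase, on geometries optimised at B3LYP-D3(BJ)/def2-SVP. This step's barrier is 47.1 kcal/mol at M06-2X/def2-TZVP and 45.1 kcal/mol at ωB97M-V/def2-TZVP: it moves by -2.0 kcal/mol. Its class, 88 steps computed alike, has a median of -1.5 kcal/mol for that change, with eight of ten from -2.3 kcal/mol to -0.9 kcal/mol: this step lies inside that span. For a next step of this class computed alike, add the class's median to its barrier at M06-2X/def2-TZVP and allow 0.8 kcal/mol either way for the barrier at ωB97M-V/def2-TZVP: in the class itself that held for eight of ten or more of the steps. With nothing added this step's barriers at M06-2X/def2-TZVP and at ωB97M-V/def2-TZVP lie 2.0 kcal/mol apart; once the median is added the distance is 0.5 kcal/mol (the sum: 45.6 kcal/mol): within the allowance. This step is itself among the 88 steps counted.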